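What happens, bond by bond, in the step `N#C[C:5]([CH:3]=[CH2:1])=[CH2:6].COC[CH:7]=[S:2]>>COC[C@H:7]1[CH2:1][CH:3]=[C:5](C#N)[CH2:6][S:2]1`, and how high is its barrier?

The ring of atoms in which the bonds change runs through C1, C3, C5, C6, S2 and C7 and has six members. The step drawn here, read from left to right, is a hetero-Diels-Alder reaction of a diene with a thiocarbonyl compound. Partner A is `[CH2:1]=[CH:3][C:5](=[CH2:6])C#N`, which bears C1, C3, C5 and C6, and partner B is `COC[CH:7]=[S:2]`, which bears S2 and C7. C5 carries the cyano group, and C7 carries the methoxymethyl group. Comparing the two sides of the drawing, two bonds form: C1-C7 and C6-S2. The carbon-sulfur double bond C7-S2 drops to a single bond, C1-C3 and C5-C6 drop to single bonds, and C3-C5 rises to a double bond. The open questions are these: how far has each new bond come at the transition state, where does that point lie between the two ends of the path, which partner gives up charge, and what does the step cost in energy?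

The calculation locates an endo transition state with a single imaginary frequency of 306i cm-1. The two forming bonds span 2.32 Å for C1-C7 and 2.57 Å for C6-S2 at the transition state. At the other end of the path they measure a C1-C7 distance of 1.54 Å at the product end of the path and a C6-S2 distance of 1.85 Å.

How far has each bond come? The charges are IAO charges and the bond orders are of Wiberg's kind, in the IAO basis, at B3LYP-D3(BJ)/def2-SVP. The saddle point has a bond order of 0.29 for C1-C7 at the transition state and a bond order of 0.30 for C6-S2. C1-C7 has made 28% of its change in bond order, and C6-S2 has made 29% of its change in bond order. At the transition state, C6-S2 and C1-C7 are about equally far along. Inside partner A, the optimised structure has a bond order of 1.24 for C3-C5 at the transition state, a bond order of 1.59 for C1-C3 and a bond order of 1.53 for C5-C6. Partner B shows a bond order of 1.57 for C7-S2. The saddle point is early, and the path has a single stage.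

Which partner gives up charge on the way to this point? Partner A has given up 0.07 e of charge at the transition state, and partner B has taken up 0.07 e of charge at the transition state.

What does it cost to bend each partner into shape? The setting, unless another is named: electronic energy, M06-2X/def2-TZVP//B3LYP-D3(BJ)/def2-SVP, the gas phase, with a barrier measured from the separated molecules. The electronic distortion energy of partner A at B3LYP-D3(BJ)/def2-SVP in the gas phase, 11.8 kcal/mol, is larger than that of partner B, 4.4 kcal/mol. Set against this distortion stands an electronic interaction energy of -16.1 kcal/mol between the two distorted partners at the transition state at B3LYP-D3(BJ)/def2-SVP in the gas phase.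

How high is the barrier? The calculation gives a barrier of 5.6 kcal/mol at M06-2X/def2-TZVP//B3LYP-D3(BJ)/def2-SVP in the gas phase, in electronic energy, above the separated molecules.

And where does the step end? It ends at a reaction energy of -46.0 kcal/mol at M06-2X/def2-TZVP//B3LYP-D3(BJ)/def2-SVP in the gas phase, in electronic energy, between the separate, relaxed molecules of the two sides.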